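The bonds that change are the point of this step, an ethyl ketone with a long alkyl chain meeting a ruthenium amine hydride: `CCCCCCC[C:1](CC)=[O:2].[RuH:5]<-1<-2<-3<-4<-56(<-[c]7([cH]5[cH]4[c]1(C)[cH]3[cH]27)C(C)C)<-[NH2:6]CC[N]6S(=O)(c1ccc(C)cc1)=O>>CCCCCCC[C@@H:1](CC)[OH:2].[Ru:5]1<-2<-3<-4<-5<-6(<-[cH]7[cH]2[c]3([cH]6[cH]4[c]57C(C)C)C)[NH:6]CC[N]1S(=O)(c1ccc(C)cc1)=O`. As the drawing has it, C1-H5 and O2-H6 form, and Ru5-H5 and N6-H6 break. The step is the reduction of a carbonyl group by a ruthenium hydride and the amine bound beside it. In the starting complex Ru5 holds cymene and a tosylated ethylenediamine. H5 sits on Ru5, H6 sits on N6, and C1-O2 is the carbonyl. Both geometries and energies were computed with a neural network potential, OrbMol v2. At the start and at the end the two molecules lie together as a single complex.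

The forecaster had the drawing, the kind of step, the method and a note on the starting form, and no number. The forecaster read the metal as saturated, holding the arene, the chelating diamine and the hydride H5, and it judged H6 on N6 to be acidic, helped by the sulfonyl group on the other nitrogen. It reasoned that the two hydrogens suited an outer-sphere passage through a ring, with the carbonyl staying off the metal. It expected O2 to accept a hydrogen bond from H6 at the outset, and the hydride to move from Ru5 to C1 with the proton following late, in one concerted but uneven event. It judged that the ethyl group and the long chain on C1 made this carbonyl a weaker acceptor than an aryl or activated one, which pointed to a moderately late saddle point for hydride transfer. Even so, it reasoned that the barrier stayed small, as the start was a bound complex and the hydrogen bond helped throughout. It expected C1-H5 to remain long at the saddle point and Ru5-H5 to stretch only a little, as bonds from metal to hydrogen are long and soft. The forecaster took the end to be an unsaturated amido complex, helped by donation from nitrogen to the metal and by a hydrogen bond from the alcohol, and it judged the whole step about even, a touch downhill.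

The calculated path comes next. The hydride still bridges metal and carbon at the saddle point, nearer to carbon, while the proton is on the move. C1-H5 comes to 1.23 Å at the top, and Ru5-H5 is 1.95 Å at the top. The guess for C1-H5 at the saddle, 1.52 Å, ended up 0.29 Å too long, and on Ru5-H5 at the saddle the forecaster offered 1.75 Å, which is 0.20 Å too short. O2-H6 is 1.32 Å at the top, and at the top N6-H6 stands at 1.19 Å. O2-C1 is 1.33 Å at the top, and Ru5-N6 is 2.09 Å at the top. At the top the angle Ru5-H5-C1 comes to 151°, and the angle N6-H6-O2 is 166° at the top. No bond lengths are given for the start and the end, as too few were checked. The path runs through to the alcohol, and it is less sure that no ion pair, with the hydride alone moved, lies on the way behind a saddle point of its own.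

Now the energies. OrbMol v2 was fitted to ωB97M-V/def2-TZVPD, and a small network taught at this level on like steps corrected the electronic energies. The electronic energies contain no zero-point energy, and a hydrogen moves in this step. Values are gas-phase electronic energy, counted from the starting minimum. This step has a barrier that comes to 20.0 kcal/mol. Only one starting conformer and arrangement of the partners was followed. The end lies 4.2 kcal/mol above the start, leaving a return barrier of 15.8 kcal/mol. On the barrier the forecaster gave 10.0 kcal/mol, which is 10.0 kcal/mol too low, and the guess of -2.0 kcal/mol for end minus start proved 6.2 kcal/mol too low.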